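`CC(C)[C:7](C)=[C:3]=O.[CH2:1]=[O:2]>>CC(C)[C@@:7]1(C)[C:3](=O)[O:2][CH2:1]1`

`C[C:7](Cl)=[C:3]=O.[CH2:1]=[O:2]>>C[C@@:7]1(Cl)[C:3](=O)[O:2][CH2:1]1`

Read from left to right, both reactions drawn here are of one class: each is a [2+2] cycloaddition of a ketene with a carbonyl compound to a beta-lactone.

Both reactions start from formaldehyde, with C1 doubly bonded to O2, and from a ketene, in which C3 carries a terminal oxygen and is doubly bonded to C7. C7 bears a methyl group in both ketenes. Two bonds form in each reaction: C7-C1 and C3-O2. C7-C3 drops to a single bond, and C1-O2 drops to a single bond. The one group that is changed stands on C7, an atom that gains a bond: the isopropyl member has an isopropyl group there, the chloro member a chlorine atom. Each product is a beta-lactone with a four-membered ring. Its ring runs through C7, C3, O2 and C1, with a carbonyl oxygen on C3, and C7 keeps the methyl group and the changed group.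

For either member a barrier is the height above the separated molecules; all barriers here are electronic energies in the gas phase; no lower barrier is named where the two lie within 1.0 kcal/mol; the geometries come from B3LYP-D3(BJ)/def2-SVP for both levels.

At B3LYP-D3(BJ)/def2-SVP one finds a barrier of 20.8 kcal/mol for the isopropyl member and of 16.7 kcal/mol for the chloro member; the gap is 4.1 kcal/mol, and the lower barrier is the chloro member's.

The barriers at ωB97M-V/def2-TZVP are 23.9 kcal/mol for the isopropyl member and 20.0 kcal/mol for the chloro member; between the two lies a gap of 3.9 kcal/mol, the chloro member being the lower.

With the change of level the isopropyl member's barrier moves by +3.1 kcal/mol and the chloro member's by +3.3 kcal/mol: the gap (the chloro member's barrier less the isopropyl member's) goes from -4.1 kcal/mol to -3.9 kcal/mol and so moves by 0.2 kcal/mol.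

For the 461 pairs counted in this class, which 357 reactions make up, the median size of a barrier's move is 4.7 kcal/mol, that of a gap's move 0.7 kcal/mol; 1.5 kcal/mol or less is the move of eight gaps in ten; where the gap is called at B3LYP-D3(BJ)/def2-SVP, in 338 pairs, the order holds at ωB97M-V/def2-TZVP in 306, turns in 4 and is too close to call in 28; the count takes in this pair too.

Should a further pair of this class come up, the estimate of the gap at ωB97M-V/def2-TZVP is the gap at B3LYP-D3(BJ)/def2-SVP, to within 1.5 kcal/mol in eight cases of ten; a single barrier is another matter: its median move, 4.7 kcal/mol, is at least twice the gap's, 0.7 kcal/mol; these numbers leave aside how near either level comes to the truth.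

This pair's gap moves by 0.2 kcal/mol, within the allowance of 1.5 kcal/mol; the pair's order holds: the chloro member has the lower barrier at B3LYP-D3(BJ)/def2-SVP and at ωB97M-V/def2-TZVP.

How often such an estimate holds was counted on some computed cases of the class; for further cases it may hold less often.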